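`Fc1ccc([C+]([CH:2]=[CH2:4])[CH:9]=[CH2:7])cc1>>Fc1ccc(C2=[CH:9][CH2:7][CH2:4][CH+:2]2)cc1`

`C1CCC([C+]([CH:2]=[CH2:4])[CH:9]=[CH2:7])C1>>C1CCC(C2=[CH:9][CH2:7][CH2:4][CH+:2]2)C1`

As drawn, from left to right, either reaction is a 4 pi electrocyclic ring closure of a pentadienyl cation.

One group is changed between the two structures: the substituent on the central carbon of the cation, which is a 4-fluorophenyl ring in the 4-fluorophenyl member and a cyclopentyl ring in the cyclopentyl member. The fluorine of the aryl ring stands on the ring carbon opposite the point of attachment. In both reactants the central carbon bears the formal positive charge and two vinyl arms. C2 and C9 are the arm carbons bonded to the central carbon, and C4 and C7 are the terminal methylene carbons. In both reactions the terminal carbons join, and the new bond C4-C7 forms. As drawn, no bond breaks. C2-C4 drops to a single bond, and C9-C7 drops to a single bond. The changed group is attached to the central carbon, an atom that stands next to C2 and C9 and two bonds from each of C4 and C7. Each product is a five-membered carbocyclic cation with one double bond in the ring. That double bond joins C9 to the central carbon, which still carries the changed group, and the formal positive charge stands on C2.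

Either member's barrier starts from the reactant at its lowest located minimum; a gap is called only where it is larger than 1.0 kcal/mol; all barriers here are electronic energies from one level, B3LYP-D3(BJ)/def2-SVP; both media use one set of geometries, optimised in the gas phase.

In the gas phase one finds a barrier of 14.9 kcal/mol for the 4-fluorophenyl member and of 11.0 kcal/mol for the cyclopentyl member, a gap of 3.9 kcal/mol with the cyclopentyl member as the lower.

In a conductor-like polarizable continuum model of acetonitrile the calculation gives 10.3 kcal/mol for the 4-fluorophenyl member and 8.5 kcal/mol for the cyclopentyl member; the cyclopentyl member's is the lower by 1.8 kcal/mol.

The barriers move by -4.6 kcal/mol for the 4-fluorophenyl member and by -2.5 kcal/mol for the cyclopentyl member between the gas phase and the conductor-like model of acetonitrile: the gap (the cyclopentyl member's barrier less the 4-fluorophenyl member's) goes from -3.9 kcal/mol to -1.8 kcal/mol and so moves by 2.1 kcal/mol.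

For the 72 pairs counted in this class, which 38 reactions make up, a gap moves by 1.1 kcal/mol in the median where a barrier moves by 3.6 kcal/mol (sizes alone), and by 2.2 kcal/mol or less in eight pairs of ten; of the 61 pairs whose gap is called in the gas phase, the order in the conductor-like model of acetonitrile is the same in 56, the reverse in none and too close to call in 5; the class's count takes in this pair too.

If a further pair of this class is in question, what the gap is in the gas phase serves as the estimate in the conductor-like model of acetonitrile, and eight of ten stay within 2.2 kcal/mol of that; a barrier by itself moves by 3.6 kcal/mol in the median, at least twice as far as a gap (1.1 kcal/mol); these numbers are on the change of medium alone, not on how true the continuum model is.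

This pair's gap moves by 2.1 kcal/mol, within the allowance of 2.2 kcal/mol; the order of the two holds, with the cyclopentyl member the lower in the gas phase as in the conductor-like model of acetonitrile.

How often such an estimate holds was counted on some computed cases of the class; for further cases it may hold less often.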